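We begin with what the forecaster has on the board: two structures, the bonds that change, the level, the medium and the question. It has no number from the calculation, and no geometry of the transition state. Let us write the step out in full: `O=c1o[cH:2][cH:6][cH:1][c:4]1C(F)(F)F.C[C:8]#[C:3]Br>>C[C:8]1=[C:3](Br)[C@@H:2]2OC(=O)[C@@:4]1(C(F)(F)F)[CH:1]=[CH:6]2`. The step drawn here, read from left to right, is a Diels-Alder reaction of a 2-pyrone with an alkyne. Partner A is `O=c1o[cH:2][cH:6][cH:1][c:4]1C(F)(F)F`, which bears C1, C2, C4 and C6, and partner B is `C[C:8]#[C:3]Br`, which bears C3 and C8.

Let us read the drawing slowly. Partner A is a six-membered ring that holds one ring oxygen and one carbonyl carbon. C2 is bonded to the ring oxygen. C4 is bonded to the carbonyl carbon and carries the trifluoromethyl group. C1 and C6 lie between C4 and C2 on the ring. In partner B, C8 carries the methyl group and C3 carries the bromine. Two bonds form, C4-C8 and C2-C3, and the product is bicyclic.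

Now we follow the forecaster's reasoning. The forecaster reasoned that the ring would serve as the four-carbon diene with C2 and C4 as its ends. It mistakenly reasoned that the ring oxygen would make C2 the more nucleophilic end, when that oxygen in fact makes the far end, C4, the more nucleophilic one. It thought, probably also mistakenly, that the bromine would make C3 the more electrophilic alkyne carbon, a role that more likely falls to C8. From that pairing, C2-C3 should be the shorter contact at the transition state. On the same reasoning, C4-C8 should stay stretched on account of a weaker electronic match at the carbon bearing the trifluoromethyl group.

The barrier came next in its thinking. The forecaster argued that an alkyne should react more slowly than an alkene. It reasoned that the trifluoromethyl and lactone groups would deactivate the diene. It reasoned that the ring would have to give up its special stabilisation as well. The forecaster concluded that all of this would add to the barrier. The forecaster concluded that the transition state would sit near the middle of the path because the reaction would be strongly exothermic and the bonds would still be long.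

So let us go to the calculation and start at the product, where the two new bonds are complete. The optimised structure has C2-C3 measuring 1.52 Å at the product end of the path and C4-C8 measuring 1.55 Å. Back at the transition state, the contact at C2 comes out with C2-C3 measuring 2.07 Å at the transition state. The forecast of 2.15 Å for C2-C3 came out 0.08 Å too long, which counts as a hit. The contact at C4 comes out with C4-C8 measuring 2.55 Å. The forecast of 2.45 Å for C4-C8 came out 0.10 Å too short, which counts as a hit.

Lengths are one ruler, and bond orders are another. Here bond orders are Wiberg bond orders in the IAO basis and charges are IAO charges, at B3LYP-D3(BJ)/def2-SVP. The calculation gives a bond order of 0.40 for C2-C3 at the transition state and a bond order of 0.22 for C4-C8. How far is that along the way? C2-C3 has covered 41% of the way to its product bond order, and C4-C8 has covered 24% of the way to its product bond order. The two forming bonds have made 32% of their change in bond order on average. The blind forecast that the transition state would be central does not hold: this is an early transition state.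

What about the bonds that the drawing does not mark as forming? Inside partner A we find a bond order of 1.45 for C1-C6 at the transition state, a bond order of 1.40 for C4-C1 and a bond order of 1.32 for C6-C2. Between the two alkyne carbons stands a bond order of 2.36 for C8-C3. Along the path itself, the path has a single stage.

That leaves the energies. In what follows, barriers are counted from the separated molecules; unless something else is named they are given in electronic energy, in the gas phase, at B3LYP-D3(BJ)/def2-TZVP//B3LYP-D3(BJ)/def2-SVP. Across the whole step we have a -33.8 kcal/mol reaction energy in electronic energy between the separate, relaxed molecules of the two sides at B3LYP-D3(BJ)/def2-TZVP//B3LYP-D3(BJ)/def2-SVP in the gas phase.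

What does the climb cost each molecule? Partner A asks for 19.4 kcal/mol of electronic energy to distort partner A into its transition-state shape at B3LYP-D3(BJ)/def2-SVP in the gas phase. Partner B asks for 17.4 kcal/mol of electronic energy to distort partner B into its transition-state shape at B3LYP-D3(BJ)/def2-SVP in the gas phase. Against these two costs stands an electronic interaction energy of -18.5 kcal/mol between the two distorted partners at the transition state at B3LYP-D3(BJ)/def2-SVP in the gas phase. The 19.4 kcal/mol of electronic energy to distort partner A, the 17.4 kcal/mol of electronic energy to distort partner B and the electronic interaction energy of -18.5 kcal/mol between them add up to the barrier of 18.3 kcal/mol in electronic energy above the separated molecules at B3LYP-D3(BJ)/def2-SVP in the gas phase.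

Our final energy is a barrier of 22.1 kcal/mol in electronic energy above the separated molecules at B3LYP-D3(BJ)/def2-TZVP//B3LYP-D3(BJ)/def2-SVP in the gas phase. The blind forecast of 28.0 kcal/mol for the barrier in electronic energy above the separated molecules at B3LYP-D3(BJ)/def2-TZVP//B3LYP-D3(BJ)/def2-SVP in the gas phase came out 5.9 kcal/mol too high. On the same geometries the more reliable ωB97M-V/def2-TZVP gives this step a barrier of 23.9 kcal/mol and a reaction energy of -43.6 kcal/mol.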